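Two bonds are at stake in `n1nc([nH]n1)-c1c(-c2ccc(cc2)Cn2c(CO)[c:9]([Cl:7])nc2[C@@H](O)CCC)cccc1.C1[NH:5]CCC1>>[NH+:5]1(CCCC1)[c:9]1c(CO)n(Cc2ccc(cc2)-c2ccccc2-c2nnn[nH]2)c([C@H](CCC)O)n1.[Cl-:7]`: C9-N5 forms and C9-Cl7 breaks. N5 is the ring nitrogen of the pyrrolidine, with one hydrogen on it in the reactant, and C9 is the ring carbon of the substrate that bears Cl7. The heteroaryl ring of the substrate has five atoms, two of them nitrogen, and the pyrrolidine ring has five atoms as well. The step is an attack by a neutral amine at a chlorine-bearing heteroaryl carbon.

A chemist planning this step asks one thing: how high is the barrier? But one saddle point can be quoted as several numbers. Which kind of energy is being quoted? And what is the barrier measured against, two molecules apart or the two sitting together as a pair?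

To keep the bookkeeping straight, the zero is the isolated molecules, in gas-phase electronic energy, where nothing else is named. The energies and geometries stem from OrbMol v2 (a neural network potential).

Bare electronic energy is the plainest figure to begin with, and this step shows a barrier of 28.8 kcal/mol in electronic energy above the separate molecules. One initial conformer stands behind the barrier.

The next kind of energy on hand is free energy, and it comes with a special treatment of soft vibrations. The treatment of low modes after Grimme gives each vibration an entropy between that of a harmonic oscillator and that of a free rotor, the softer the vibration the closer to the rotor, while zero-point energy and enthalpy stay harmonic. Free energy (Grimme's treatment of low modes, 1 atm and 298 K) in place of electronic energy lifts the barrier from the separated molecules by 15.8 kcal/mol. The step then stands at a barrier of 44.6 kcal/mol in free energy above the isolated molecules.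

Now the other question: what happens to these figures when the two partners are taken as a pair? The electronic barrier is 9.0 kcal/mol higher from the complex of both partners than from the separate molecules. The calculation places the step at a barrier of 37.8 kcal/mol in electronic energy above the partners' complex. The matching free-energy figure is a barrier of 40.0 kcal/mol in free energy above the complex of both partners.

What lies on the far side? The product has N5 bonded to C9, with a formal positive charge and one hydrogen on N5, beside a chloride ion. This step has a -1.6 kcal/mol reaction energy in electronic energy between the path's two minima, where the products stay together as an ion pair (from the complex, not from the separate molecules). The potential mimics ωB97M-V/def2-TZVPD. The energy of the saddle point was lowered by three tenths of a kcal/mol, to agree with DFT on steps of this kind.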